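Which bonds have to be made and broken in `C[C:7](=[O:1])[O:3][C@H:5](c1cccc(F)c1)[CH3:2]>>C[C:7]([OH:1])=[O:3].Fc1cccc([CH:5]=[CH2:2])c1`? The step drawn here, read from left to right, is an ester pyrolysis (syn elimination of an acid from a carboxylic or carbonic ester). One bond forms, H2-O1, and two break, H2-C2 and C5-O3. Three other bonds change their order: C2-C5 rises to a double bond, O3-C7 rises to a double bond, and C7-O1 drops to a single bond.

Now, where do these atoms sit in the reactant, `C[C:7](=[O:1])[O:3][C@@H:5]([CH3:2])c1cccc(F)c1`? This is the acetate ester of a secondary benzylic alcohol. C7 is the ester's carbonyl carbon, and it carries a methyl group, the doubly bonded O1 and the singly bonded O3. O3 links C7 to C5. What does C5 carry? It has four different neighbours: O3, one hydrogen, C2 and a benzene ring. That ring has six carbons, and its fluorine stands meta to C5. And C2? It is a methyl carbon joined to C5, and H2 is one of its three hydrogens.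

You can trace a path through the reacting atoms, from H2 to C2, to C5, to O3, to C7 and on to O1. At the saddle point these atoms form a ring of six atoms.

What comes out? Two molecules do: acetic acid, `C[C:7](=[O:3])[OH:1]`, and meta-fluorostyrene, `[CH2:2]=[CH:5]c1cccc(F)c1`. In the acid, O1 now bears the former H2 as the hydroxyl group, and O3 is the carbonyl oxygen. In the alkene, C2 is a methylene end, and C5 bears one hydrogen and the fluorinated ring.

Counted from the reactant at its lowest located minimum: electronic energies, gas phase, geometries from B3LYP-D3(BJ)/def2-SVP throughout. This step's barrier reads 52.7 kcal/mol at M06-2X/def2-TZVP and 50.0 kcal/mol at ωB97M-V/def2-TZVP, a move by -2.7 kcal/mol. The class's own record, 151 steps computed alike: a median move of -2.5 kcal/mol, eight of ten from -2.8 kcal/mol to -1.5 kcal/mol: this step lies inside that span. Add the class's median to a barrier at M06-2X/def2-TZVP: in eight of ten or more of these steps the sum lay within 1.0 kcal/mol of the barrier at ωB97M-V/def2-TZVP; on a next step of the class allow for as much. On this step itself 52.7 kcal/mol with the median added gives 50.2 kcal/mol, 0.2 kcal/mol from the 50.0 kcal/mol at ωB97M-V/def2-TZVP: within that allowance; taken as it is, the barrier at M06-2X/def2-TZVP misses that at ωB97M-V/def2-TZVP by 2.7 kcal/mol; this step is one of the 151 steps counted.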